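`[CH2:8]=[N+:6]=[N-:7].CS(=O)(=O)[C:3](C)=[CH2:1]>>CS(=O)(=O)[C@:3]1(C)[N:7]=[N:6][CH2:8][CH2:1]1`
`[CH2:8]=[N+:6]=[N-:7].C[C:3]([N+](=O)[O-])=[CH2:1]>>C[C@@:3]1([N+](=O)[O-])[N:7]=[N:6][CH2:8][CH2:1]1`

As drawn, from left to right, either reaction is a 1,3-dipolar cycloaddition of a diazo compound to an alkene.

One swap separates the two drawings: the group on C3 is methylsulfonyl in the methylsulfonyl member and nitro in the nitro member. Everything else is identical. In the methylsulfonyl member, C3 is bonded to a sulfur carrying two oxygens and a methyl group. In the nitro member, C3 is bonded to a nitrogen carrying two oxygens, with a formal plus charge on that nitrogen and a formal minus charge on one oxygen. In both alkenes C3 also holds a methyl group and is double-bonded to C1, a methylene end. The diazo partner in both is diazomethane: C8 is joined to N6, and N6 to the terminal N7.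

Two bonds form, C8-C1 and N7-C3, and as drawn no bond breaks. C8-N6 drops to a single bond, and C1-C3 drops to a single bond. Note for later: the changed group stands directly on C3, an atom that gains a bond. Each product is a five-membered ring of C1, C3, N7, N6 and C8, with a double bond between N6 and N7. Its C3 holds the methyl group and the methylsulfonyl or nitro group.

Both members' barriers are counted from the separated molecules; two barriers that lie 1.0 kcal/mol or less apart count as too close to call; electronic energy and the gas phase hold for every barrier here; one set of geometries, from B3LYP-D3(BJ)/def2-SVP, serves both levels.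

The methylsulfonyl member comes to a barrier of 7.6 kcal/mol at B3LYP-D3(BJ)/def2-SVP, the nitro member to one of 5.6 kcal/mol; between the two lies a gap of 2.0 kcal/mol, the nitro member being the lower.

The methylsulfonyl member's barrier stands at 10.4 kcal/mol and the nitro member's at 7.6 kcal/mol at B3LYP-D3(BJ)/def2-TZVP: the nitro member has the lower one, by 2.8 kcal/mol.

The change from B3LYP-D3(BJ)/def2-SVP to B3LYP-D3(BJ)/def2-TZVP moves the methylsulfonyl member's barrier by +2.8 kcal/mol and the nitro member's by +2.0 kcal/mol; taken as the nitro member's barrier less the methylsulfonyl member's, the gap is -2.0 kcal/mol at B3LYP-D3(BJ)/def2-SVP and -2.8 kcal/mol at B3LYP-D3(BJ)/def2-TZVP, a move of 0.8 kcal/mol.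

Among 122 counted pairs that 139 reactions of the class form, the same change of level moves a barrier by 2.4 kcal/mol in the median and a pair's gap by 0.3 kcal/mol, sizes without sign; eight of ten gaps move by 0.6 kcal/mol or less; 102 of the pairs have a gap that is called at B3LYP-D3(BJ)/def2-SVP: at B3LYP-D3(BJ)/def2-TZVP the order is kept in 99 of these, turned round in none and too close to call in 3; this pair is among those counted.

For a further pair of this class, the gap at B3LYP-D3(BJ)/def2-TZVP is estimated as the gap at B3LYP-D3(BJ)/def2-SVP, plus or minus 0.6 kcal/mol in eight cases of ten; the barriers themselves move at least twice as far: 2.4 kcal/mol in the median against 0.3 kcal/mol; these numbers are on the change of level alone, not on how true either level is.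

For this pair the gap's move is 0.8 kcal/mol: beyond the 0.6 kcal/mol of eight in ten; and the order stands: the lower barrier is the nitro member's at B3LYP-D3(BJ)/def2-SVP and at B3LYP-D3(BJ)/def2-TZVP.

How often such an estimate holds was counted on some computed cases of the class; for further cases it may hold less often.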